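`C[BH-:8](C)[O+:9]=[C:5](C)Cc1ccco1`

Two methyl groups and the hydrogen H8 sit on B8, a methyl group and a furylmethyl group sit on C5, and O9 stands between these two atoms: `C[BH-:8](C)[O+:9]=[C:5](C)Cc1ccco1>>C[B:8](C)[O:9][C@@H:5](C)Cc1ccco1`.

The step drawn here, read from left to right, is a hydride shift from boron to carbon in the Lewis adduct of a borane and a carbonyl compound.

What is the molecule on the left? B8 has four neighbours: two methyl carbons, H8 and O9. It carries the formal negative charge. O9 carries the formal positive charge and is double-bonded to C5, so boron and the carbonyl carbon are linked through oxygen. C5 has three neighbours: O9, a methyl carbon and a methylene carbon.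

What stands next to C5? The methylene carbon joins C5 to a furan ring, at the ring carbon beside the ring oxygen. That ring is five-membered, with four carbons and one oxygen, and it is drawn alike on both sides of the arrow. None of its atoms carries a label.

Which bonds change? B8-H8 breaks and H8-C5 forms, so the one hydrogen on boron passes to the carbon at the far side of O9. C5-O9 drops to a single bond. B8-O9 is drawn as a single line on both sides. The step has one molecule on each side, with the same atoms in both.

What is new in the product? C5 now bears the former H8 and has four different groups, which makes it a stereocentre, drawn with one configuration. B8 now has three neighbours, the two methyl carbons and O9, and both formal charges are gone.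

Counted from the reactant at its lowest located minimum: electronic energies, gas phase, geometries from B3LYP-D3(BJ)/def2-SVP throughout. -2.0 kcal/mol: by so much this step's barrier moves from B3LYP-D3(BJ)/def2-SVP, 12.3 kcal/mol, to ωB97M-V/def2-TZVP, 10.3 kcal/mol. Its class, 151 steps computed alike, has a median of -1.7 kcal/mol for that change, with eight of ten from -2.6 kcal/mol to -0.8 kcal/mol: this step lies inside that span. What to allow for on a next step of this class computed alike: 0.9 kcal/mol around the barrier at B3LYP-D3(BJ)/def2-SVP with the class's median added, as in eight of ten or more of these steps. For this step the sum is 10.6 kcal/mol and the barrier at ωB97M-V/def2-TZVP 10.3 kcal/mol: 0.3 kcal/mol apart, within the allowance; taken as it is, the barrier at B3LYP-D3(BJ)/def2-SVP misses that at ωB97M-V/def2-TZVP by 2.0 kcal/mol; this step is itself among the 151 steps counted.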